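In the reactant `[H]/N=[C:1](\N)[C:2](N)(N)[C-:7]=[NH2+:9]`, C2 is a saturated carbon with four substituents: two amino groups, the amidine carbon C1, and C7. C1 itself carries an imine nitrogen and an amino group. C7 is drawn with a formal negative charge and only two neighbours, C2 and the nitrogen N9, which is drawn positively charged and doubly bonded to it. In the product `[H]/N=[C:1](\N)[C:7]([NH2:9])=[C:2](N)N` the amidine group stands on C7, and both formal charges are gone.

Reading one structure against the other gives the bond changes. C7-C1 forms and C2-C1 breaks, so the amidine carbon moves from C2 to the neighbouring atom C7. C7-C2 rises to a double bond, and C7-N9 drops to a single bond, leaving N9 as an ordinary amino group. At the saddle point C1, C2 and C7 form a three-membered ring of reacting atoms, while C7-N9 lies outside that ring.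

The drawn structures say nothing about energies. How high is the barrier to this shift of the amidine group? How far does the number differ from one level of theory to the next when the saddle point and the minima on both sides are kept as optimised at a single level? What does the dispersion term contribute? What follows concerns this one saddle point and the levels named, nothing beyond them.

As to conventions, the level is B3LYP-D3(BJ)/def2-SVP in the gas phase and the energies are given in electronic energy, unless something else is named; a barrier is counted from the minimum at the reactant end of the path. For the migration of C1, the barrier in electronic energy above the minimum at the reactant end of the path in the gas phase, always with the saddle point and the minima on both sides as optimised at B3LYP-D3(BJ)/def2-SVP, comes to 20.1 kcal/mol at B3LYP-D3(BJ)/def2-SVP, 20.1 kcal/mol at B3LYP/def2-SVP and 21.6 kcal/mol at M06-2X/def2-TZVP.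

The dispersion term can be isolated: at B3LYP-D3(BJ)/def2-SVP, in electronic energy, the D3(BJ) dispersion term moves the barrier, counted from the minimum at the reactant end of the path, by 0.0 kcal/mol, which counts as about the same. For the other single point, going from B3LYP-D3(BJ)/def2-SVP to M06-2X/def2-TZVP//B3LYP-D3(BJ)/def2-SVP, in electronic energy in the gas phase, raises the barrier, counted from the minimum at the reactant end of the path, by 1.5 kcal/mol.

The reaction energy can be followed through the same levels. At the geometry's own level the computed value is a -49.6 kcal/mol reaction energy in electronic energy between the minima at the two ends of the path at B3LYP-D3(BJ)/def2-SVP in the gas phase. Leaving out the dispersion term gives a -50.3 kcal/mol reaction energy in electronic energy between the minima at the two ends of the path at B3LYP/def2-SVP//B3LYP-D3(BJ)/def2-SVP in the gas phase. The remaining level returns a -45.7 kcal/mol reaction energy in electronic energy between the minima at the two ends of the path at M06-2X/def2-TZVP//B3LYP-D3(BJ)/def2-SVP in the gas phase.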